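A: Here is the structure. `C[O:3][c:4]1cc(CCOc2cc([OH:10])c3c(=O)cc(C(=O)O)oc3c2)cc[c:2]1[NH:9][C:7](=[O:1])[C:11]([OH:8])=[O:5]`

B: I begin at the far end, at the carboxylic acid on the pyranone ring of a chromone core. The fused benzene ring of that core carries the hydroxyl oxygen O10 and also an ether oxygen, and from there an ethylene chain runs to another benzene ring.

A: That ring holds a methoxy group through O3 at C4. Beside C4 stands C2, and C2 carries N9. N9 bears H9 and is bonded to C7. C7 holds the carbonyl oxygen O1 and is bonded to C11, the carbon of a terminal acid group with the carbonyl oxygen O5 and the hydroxyl that carries H8.

B: We have reached the moving part, C7-N9.

A: What happens here is a rotation about the carbon-nitrogen bond in an N-aryl amide.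

B: The drawing leaves plenty open. Which neighbour of N9 faces O1 at each stage? Does N9 stay flat at the top, and what becomes of C7-N9 and C7-O1 there? How far does H9 stand from O3 and O5? Does H8 ever reach O10, at the other end of the chain? Do the aryl ring and the acid group stay still? And what does the motion cost?

A: Behind both energies and geometries stands the neural network potential OrbMol v2.

B: Take the shape first. C2 and H9 trade places: C2 is on the side of O1 in the first minimum, H9 in the second minimum. In the first minimum the torsion O1-C7-N9-H9 is about 180°, at the saddle point 62°, in the second minimum about -5°. At the saddle point the dihedral angle O1-C7-N9-C2 comes to -67°; it is about 0° in the first minimum and about -165° in the second minimum.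

A: At the saddle point C2 and H9 straddle the carbonyl plane and lean toward O1. C7-N9 moves from 1.35 Å through 1.44 Å at the saddle point to 1.36 Å. C7-O1 measures 1.19 Å at the saddle point, against 1.21 Å in the first minimum and 1.21 Å in the second minimum. At the transition state the sum of the three bond angles at N9 comes to about 340°; it is 360° in the first minimum and 358° in the second minimum.

B: Now the contacts. The distance H9···O3 stands at 3.6 Å in the transition state, against 2.2 Å in the first minimum and 3.3 Å in the second minimum. The distance H9···O5 measures 3.3 Å at the saddle point, against 2.2 Å in the first minimum and 3.9 Å in the second minimum. The distance H8···O10 is 11.0 Å in the first minimum, 7.3 Å at the transition state and 1.9 Å in the second minimum.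

A: Then the neighbours. A turn about C2-N9 comes with the motion. At the transition state the tilt about C2-N9, counted from flat, comes to about 45°; it is about 0° in the first minimum and about 55° in the second minimum. The group joined through C7-C11 turns as well. The tilt about C7-C11, counted from flat, is about 0° in the first minimum, about 35° at the saddle and about 50° in the second minimum.

B: That leaves the cost.

A: The potential was trained to match ωB97M-V in def2-TZVPD.

B: Let me read out the energies.

A: The measure is gas-phase electronic energy, from the starting minimum, save where noted.

B: The path takes a climb of 22.0 kcal/mol in electronic energy to the saddle point, and it carries a barrier of 21.2 kcal/mol in free energy at 298 K, low modes treated after Grimme.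

A: The path was traced from a single initial conformer.

B: The end lies 2.6 kcal/mol above the start in electronic energy. In free energy at 298 K, end minus start is 3.5 kcal/mol. The profile also holds a return barrier of 19.4 kcal/mol in electronic energy.

A: Only one of the two ways over the top was computed.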